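`Nc1cc(S(=O)(=O)c2ccc(F)cc2)cn[c:4]1[C:3]([N:2]1[CH2:1]C(O)(C(F)(F)F)[CH2:5]1)=[O:6]`

A pyridine ring sits on one side of the carbonyl carbon C3, bonded through C4. The ring nitrogen lies on one flank of C4, and the ring carbon on its other flank carries an amino group. Further round that ring, a sulfonyl link leads out to a fluorophenyl ring. On the other side of C3 sits N2, the nitrogen of an azetidine ring, with the ring carbons C1 and C5 bonded to it. The far carbon of that ring carries a hydroxyl group and a trifluoromethyl group. Here is the whole molecule: `Nc1cc(S(=O)(=O)c2ccc(F)cc2)cn[c:4]1[C:3]([N:2]1[CH2:1]C(O)(C(F)(F)F)[CH2:5]1)=[O:6]`.

A neural network potential named OrbMol v2 yielded energies and geometries. Take the pyridine ring and O6 as the fixed neighbours on C3, and let the azetidine ring swing round.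

What happens here is a rotation about the carbon-nitrogen bond of a tertiary amide. The sulfonyl arm and the far end of the azetidine ring lie well away from the moving part, and the amino group is the nearest neighbour on the pyridine side. C5 and C1 trade places: C5 is on the side of O6 before the turn, C1 after the turn. C5 and C1 are alike in the drawing, so any gap between the ends comes from the shape of the rest.

The drawing leaves several things open. Where do C1 and C5 go when the ring is partway round? Does the bond C3-N2 stretch on the way? Does N2 keep its shape, or does it fold? Do the bonds on the far side of C3 take any part? What does the trip cost, and do the two ends differ?

Start with the shape. At the transition state both groups on N2 lean toward O6, one on each face of the carbonyl plane. The torsion angle O6-C3-N2-C1 reads 52° at the saddle, against about 160° before the turn and about -10° after the turn. The dihedral angle O6-C3-N2-C5 reads -52° in the transition state, against about 10° before the turn and about -160° after the turn. Now the axis and the nitrogen. C3-N2 runs from 1.35 Å before the turn to 1.43 Å at the saddle point and to 1.35 Å after the turn. The total of the bond angles around N2 goes from 354° before the turn to about 320° in the transition structure and to 355° after the turn. The other bonds on C3 come next. C3-O6 runs from 1.23 Å through 1.22 Å at the saddle point to 1.23 Å. C3-C4 passes from 1.49 Å before the turn to 1.48 Å at the saddle and to 1.50 Å after the turn.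

Now for the cost, on one common footing.

Numbers mean gas-phase electronic energy, counted from the first minimum, except where stated. The turn has a 17.7 kcal/mol barrier in electronic energy.

The barrier is that of one initial conformer. With thermal terms added, we get a barrier of 17.8 kcal/mol in free energy (298 K, one atmosphere, Grimme's treatment of low modes).

OrbMol v2 approximates ωB97M-V/def2-TZVPD. As for the two ends, here is the tally. The end minus the start is 0.1 kcal/mol in electronic energy, too little to call one the lower. In free energy at 298 K, end minus start is -0.3 kcal/mol.

Only one of the two ways over the top was followed.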